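Which bonds have to be made and broken in `CN(C)[C@@H]1[C@@H](C=O)[C@@H:9]2[CH:5]=[N:7][C@H:3]1[N:1]=[N:8]2>>CN(C)[C@@H]1[C@@H](C=O)[CH:9]=[CH:5][N:7]=[CH:3]1.[N:8]#[N:1]`, and between which labelled atoms?

The step drawn here, read from left to right, is a retro-Diels-Alder loss of dinitrogen from the bridged adduct of an azine and an alkene or allene.

Two bonds have to break, C9-N8 and N1-C3, and no link forms between atoms that were apart. N8 parts from C9 and N1 parts from C3. The left side is one molecule, `CN(C)[C@H]1[C@H:3]2[N:7]=[CH:5][C@H:9]([N:8]=[N:1]2)[C@@H]1C=O`, a bridged bicycle with C9 and C3 as its bridgeheads. One bridge is N8 and N1, joined by a double bond. A second bridge is C5 and N7, also joined by a double bond. The third is a pair of saturated carbons. The right side is two molecules. One is dinitrogen, `[N:8]#[N:1]`, in which N8 and N1 now share a triple bond. The other is `CN(C)[C@H]1[CH:3]=[N:7][CH:5]=[CH:9][C@@H]1C=O`, a six-membered ring with one nitrogen in it, N7. In that ring C9-C5 rises to a double bond, C3-N7 rises to a double bond, and N7-C5 drops to a single bond. C9 and C3 each carry one hydrogen. In the saturated pair, the carbon bonded to C9 carries the formyl group, and the carbon bonded to C3 carries the dimethylamino group.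

In this class one molecule becomes two; for both reaction energies the reactant side's energy is taken off the product side's: a difference between the separate, relaxed molecules of the two sides; the geometries, the harmonic frequencies and the energies all come from one level, B3LYP-D3(BJ)/def2-SVP in the gas phase; 298.15 K, every species an ideal gas at 1 atm. This step has an electronic reaction energy of -30.3 kcal/mol; in free energy it stands at -45.9 kcal/mol: a correction of -15.6 kcal/mol. The entropy term alone comes to -13.2 kcal/mol: two molecules move and turn freely where one did, and what was vibration is now free motion; zero-point energy and thermal enthalpy make up the other -2.4 kcal/mol of the correction. Over 8,144 computed steps of every class in which one molecule becomes two (up to 24 non-hydrogen atoms), around a median of -15.1 kcal/mol, four in five of the corrections lie from -17.1 kcal/mol to -13.3 kcal/mol; for a similar step of a class not counted here: take 15.1 kcal/mol off its electronic reaction energy; margin 2.0 kcal/mol. That margin comes from the steps counted, most of which lose a small molecule, and does not hold for every class: many steps that split a molecule take off about 18 kcal/mol. Set apart as this class, 538 counted steps show a median correction of -15.3 kcal/mol, with -15.8 kcal/mol to -14.9 kcal/mol for four in five; this step lies inside that range. With the class known, take 15.3 kcal/mol off a further step's electronic reaction energy to get the one in free energy, with a margin of 0.5 kcal/mol, that range's farthest reach from its median; it is the correction's spread that the margin measures: how accurate the reaction energy is at this level is another matter. On this step, by the count of molecules alone, -30.3 kcal/mol less 15.1 kcal/mol gives -45.4 kcal/mol, 0.5 kcal/mol from the computed -45.9 kcal/mol: inside the count's margin of 2.0 kcal/mol. By the class's median, -30.3 kcal/mol less 15.3 kcal/mol, the estimate for this step is -45.6 kcal/mol: a gap of 0.3 kcal/mol to the computed -45.9 kcal/mol, inside the class's margin of 0.5 kcal/mol; here the class's rule comes nearer.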